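The bonds to account for, by atom label, all sit in this drawing: `C[C:4](Cl)=[C:3]=O.CC(C)C=[C:2]=[O:9]>>CC(C)/C=[C:2]1\[C@:4](C)(Cl)[C:3](=O)[O:9]1`. The step drawn here, read from left to right, is a [2+2] cycloaddition of two ketenes to a 4-alkylidene beta-lactone (the diketene type).

Two bonds form: C4-C2 and C3-O9. Two existing bonds stay as connections: C4-C3 drops to a single bond, and C2-O9 drops to a single bond. Nothing breaks outright, and no atom leaves.

Now the two molecules, so I can find these atoms again. The molecule holding C4 and C3 is a ketene. C3 is its central carbon, double-bonded to C4 on one side and to an unlabelled oxygen on the other. C4 is the terminal carbon, and it carries a methyl group and a chlorine. The molecule holding C2 and O9 is also a ketene, but its labelled pair is the carbon-oxygen end: C2 is the central carbon and O9 is its oxygen. On the other side of C2 sits a carbon with one hydrogen and an isopropyl group.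

Note the asymmetry in what each ketene contributes. The chlorine-bearing ketene uses its carbon-carbon double bond, C4-C3. The isopropyl-bearing ketene uses its carbon-oxygen double bond, C2-O9.

The product holds a four-membered ring. Going round it: C4 is joined to C2, C2 to O9, O9 to C3, and C3 back to C4. Outside the ring, C3 keeps its unlabelled oxygen as a carbonyl group, and C2 keeps its double bond to the carbon with the isopropyl group, which makes an exocyclic alkylidene drawn with one defined alkene geometry. C4 now has four single bonds, to the methyl group, the chlorine, C2 and C3, and it is a stereocentre drawn with one configuration.

Substituents at the reacting atoms, for quick reference: C4 bears the methyl group and the chlorine. The isopropyl group stands one carbon removed from C2. O9 bears no group: it is bonded to C2 alone in the reactant, and to C2 and C3 in the product.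

How far a bond has come means the share that it has made of its change in Wiberg bond order between the path's two ends; energies are electronic, at B3LYP-D3(BJ)/def2-SVP, in the gas phase, counted from the complex of the two partners. The barrier comes to 25.5 kcal/mol, the reaction energy to -29.2 kcal/mol. The saddle point in numbers: C4-C2 1.97 Å (bond order 0.42) and C3-O9 2.19 Å (bond order 0.18). On the mean the two forming bonds have come 30% of their way at the saddle point; the 251 steps of its class computed alike show a median of 33%, eight of ten between 26% and 44%: this step lies inside that span. Of these steps the half with a reaction energy of -30.8 kcal/mol or under has its saddle points at a median of 28%, the other half at 39%: in this class the bonds have come less far at the saddle points of the more downhill steps; this step is of the less downhill half. From class to class: of the 87 classes computed alike, the third whose median reaction energies are the most downhill (-107.9 kcal/mol to -31.5 kcal/mol) has its classes' saddle points at a median of 27%, the middle third 39%, the third at the uphill end (-9.5 kcal/mol to +39.7 kcal/mol) 51%; this step's class, at -30.8 kcal/mol, is of the middle third; for related steps textbooks know this direction, the more downhill the earlier the saddle point, as the Hammond postulate. Of every 100 steps of this step's class 97 have the bond in C4-C2's place further along at the saddle point, 0 the one in C3-O9's place, and in 3 the two are level or no call can be made; in this step C4-C2 is the further along. Eight of ten or more of the steps of this step's class keep within 11 points of its median; allow for as much on a next step of the class; less far the more downhill that next step is.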